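Student: Which bonds change when `CCC(C)N` meets `CCC(=O)O`, and how far has each come at the saddle point?

Begin with the drawing, `CC[C:7](O)=[O:4].C[CH2:5][CH:1](C)[NH2:2]>>[H]/[N:2]=[CH:1]\C.CC[C:7](O)([OH:4])[CH2:5]C`. In the amine, C1 carries a methyl group, the amino nitrogen N2 and the ethyl group whose methylene carbon is C5. N2 bears H2. In the acid, C7 is the carboxyl carbon: it carries an ethyl group, a hydroxyl group and the doubly bonded oxygen O4. The products are the imine `[H]/[N:2]=[CH:1]\C` and the geminal diol `CC[C:7](O)([OH:4])[CH2:5]C`. Comparing the two sides, C5-C7 forms and H2-O4 forms, while C1-C5 breaks and N2-H2 breaks. C1-N2 rises to a double bond, and C7-O4 drops to a single bond. The six reacting atoms N2, H2, O4, C7, C5 and C1 make up a ring.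

What would one expect from the structures alone? The forecaster reasoned that handing a saturated alkyl carbon from one carbon to another should be very costly. It reasoned that C5 would have to be partly bonded to both C1 and C7, and that the carboxyl carbon should be a poor taker of the ethyl group because its hydroxyl group would feed electrons into it. The forecaster thought that attraction between the two partners would give back some of the cost. The forecaster judged the transfer of H2 between two heteroatoms to be the easy part, and it reasoned that this transfer would help both to expel the ethyl group from C1 and to activate C7. It therefore expected H2 to be largely handed over at the transition state, with N2-H2 much stretched. The forecaster pictured C5 roughly between C1 and C7 there, and it concluded that N2-H2 would be further along than C5-C7.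

Bond orders (Wiberg, IAO basis) and IAO charges are ours, at B3LYP-D3(BJ)/def2-SVP on the geometries of the RGD1 data set. The saddle point and the energies are that set's own: electronic energies at B3LYP-D3/TZVP in the gas phase, each side as the set optimised it, each molecule on its own. The set assigned the saddle point to this reaction with a trained classifier, and it reports no path followed from it at a DFT level.

The optimised saddle point has 2.26 Å for C5-C7 and 1.49 Å for H2-O4 and 2.57 Å for C1-C5 and 1.07 Å for N2-H2 at the transition state. For the new carbon-carbon contact, the forecast of 2.10 Å for C5-C7 came out 0.16 Å too short. The forecast of 1.50 Å for N2-H2 came out 0.43 Å too long.

Lengths of unlike bonds are awkward to set side by side, and shares of the change in bond order serve here. On the carbon side, C1-C5 stands at 74% of its change in bond order, and C5-C7 stands at 44% of its change in bond order. On the hydrogen side, N2-H2 stands at 26% of its change in bond order, and H2-O4 stands at 23% of its change in bond order. As for the pair that was singled out: the forecast that N2-H2 would be further along than C5-C7 at the transition state does not hold: at the transition state, C5-C7 is further along than N2-H2; by the shares of their change, 44% for C5-C7 and 26% for N2-H2. Over the whole ring, the four forming and breaking bonds have made 42% of their change in bond order on average, and the saddle point is central.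

How high is the saddle point? The energies show a barrier above the separate reactants that comes to 75.0 kcal/mol. Regarding this height, the blind forecast of 78.0 kcal/mol for the barrier came out 3.0 kcal/mol too high. Setting the two sides against each other gives a reaction energy that comes to 24.4 kcal/mol. For the way back, the calculation has a reverse barrier above the separate products that comes to 50.6 kcal/mol. A second calculation, at the more reliable ωB97M-V/def2-TZVP//B3LYP-D3(BJ)/def2-SVP and with each molecule at its lowest located minimum, gives this step a forward barrier of 84.0 kcal/mol.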